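At the reactant end of the path, before any bond has started to change, there is one molecule, `C[n:9]1[n:4][n:3][c:8](-c2ccc(-c3cccc(C#N)c3)o2)[n:2]1`. The reaction as drawn is `C[n:9]1[n:4][n:3][c:8](-c2ccc(-c3cccc(C#N)c3)o2)[n:2]1>>C[N-:9][N+:2]#[C:8]c1ccc(-c2cccc(C#N)c2)o1.[N:4]#[N:3]`. As drawn, from left to right, this step is a loss of dinitrogen from a 2,5-disubstituted tetrazole to a nitrile imine.

What does the starting ring look like? The tetrazole ring has five atoms, four nitrogens and one carbon. Read round it, the atoms run N9, N4, N3, C8, N2 and back to N9. The one ring carbon, C8, stands between N3 and N2. N9 stands between N4 and N2.

What do these atoms bear? N9 bears a methyl group, the one substituent on a ring nitrogen. N4, N3 and N2 bear no substituent. C8 bears a furan ring, joined through a furan carbon next to the furan oxygen. The other carbon next to that oxygen bears a phenyl ring, and the phenyl ring has a cyano group meta to its bond to the furan. The furan, the phenyl ring and the cyano group carry no labels, and none of their bonds is among those that change.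

Which bonds break? Two bonds break, C8-N3 and N9-N4. Both are bonds of the ring, and N4-N3 lies between them, so N3 and N4 leave the ring as a pair. No new bond joins two atoms that were apart in the reactant: every bond that remains among the labelled atoms is already there in the ring.

What comes out at the other end? One molecule on the left gives two on the right. N4 and N3 leave as dinitrogen, `[N:4]#[N:3]`, in which N4-N3 is drawn as a triple bond. The other three ring atoms stay in an open chain, `C[N-:9][N+:2]#[C:8]c1ccc(-c2cccc(C#N)c2)o1`. The chain runs from the methyl group through N9 and N2 to C8, and the furan ring stays on C8. In this nitrile imine C8-N2 is drawn as a triple bond, N2 carries a formal positive charge and N9 a formal negative charge. N2-N9 stays as the link between those two charged atoms.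

How far along the path between these two ends does the saddle point lie, and where does that place this step among its like?

How far a bond has come means the share that it has made of its change in Wiberg bond order between the path's two ends; energies are electronic, at B3LYP-D3(BJ)/def2-SVP, in the gas phase, counted from the minimum at the reactant end of the path. This step's barrier is 43.9 kcal/mol and its reaction energy +22.0 kcal/mol. The saddle point has C8-N3 at 1.81 Å (bond order 0.53) and N9-N4 at 2.12 Å (bond order 0.35). There the two breaking bonds have come 67% of their way on the mean; in its class, 256 steps computed alike, the median is 68% and eight of ten lie between 67% and 70%: this step lies at the lower edge of that span, within a point of its end. Up to a reaction energy of +19.1 kcal/mol, their median, these steps make up the less uphill half, with saddle points at a median of 68%; the other half at 68%: within a point of each other: in this class the two halves do not part; this step is of the more uphill half. Beside two other classes computed alike, from the most downhill on, each with its median reaction energy and the median of how far the bonds have come at its saddle points: 214 steps of the kind a retro-Diels-Alder loss of dinitrogen from the bicyclic adduct of an azine and an alkene: -35.3 kcal/mol, 39%; 97 steps of the kind a ring closure of an N-acyl nitrile imine to a 1,3,4-oxadiazole: -31.8 kcal/mol, 16%; this step's own class, 256 steps: +19.1 kcal/mol, 68%. In this step's class the bonds have come within 2 points of the class's median in eight of ten or more of the steps: so much to allow for on a next step of the class. At the more reliable ωB97M-V/def2-TZVP the median reaction energy for the ring closure of an N-acyl nitrile imine to a 1,3,4-oxadiazole would be about -41 kcal/mol in place of -31.8 kcal/mol.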